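The bonds to make in `C[C:5](C)=[C:2]=O.C1C[CH:6]=[CH:3]1>>C[C:5]1(C)[C:2](=O)[C@H:3]2CC[C@@H:6]12` are C5-C6 and C2-C3. The step drawn here, read from left to right, is a [2+2] cycloaddition of a ketene with an alkene to a cyclobutanone. On the left stand the ketene `CC(C)=C=O` and the alkene `C1=CCC1`, which is cyclobutene.

Take the ketene atoms in turn. C2 is the middle carbon of the chain: it holds the oxygen by a double bond on one side and C5 by a double bond on the other, and it carries no hydrogen and no carbon group of its own. C5 is the other end of that chain, and it bears two methyl groups. These are the only groups the ketene brings, and both sit on C5.

Now the alkene. C3 and C6 are the two ends of the ring double bond. Each bears one hydrogen and one ring methylene, and the two methylene groups are bonded to each other, so the alkene carbons sit in a ring of four atoms. Nothing else is attached to either carbon.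

The pairing is set by the labels. C2-C3 forms between the carbon that holds the oxygen and one alkene carbon. C5-C6 forms between the carbon with the two methyl groups and the other alkene carbon. Two bonds form, and no bond breaks outright. C5-C2 drops to a single bond, and C3-C6 drops to a single bond.

That gives the product `C[C:5]1(C)[C:2](=O)[C@H:3]2CC[C@@H:6]12`. The atoms C5, C2, C3 and C6 now make up a new ring of four atoms. C2 is still a carbonyl carbon, and it now sits between C5 and C3. C5 now has four carbon neighbours: its two methyl groups, C2 and C6. C3 and C6 each keep their hydrogen and their methylene, and C3-C6 is shared by the new ring and the old one, so the product has two rings of four atoms on a common edge. The carbonyl group therefore stands on C3, and the carbon with the two methyl groups stands on C6. As drawn, C3 and C6 are both stereocentres.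

How far a bond has come means the share that it has made of its change in Wiberg bond order between the path's two ends; energies are electronic, at B3LYP-D3(BJ)/def2-SVP, in the gas phase, counted from the complex of the two partners. The barrier comes to 30.3 kcal/mol, the reaction energy to -28.9 kcal/mol. At the saddle point C5-C6 measures 2.79 Å (bond order 0.20) and C2-C3 measures 1.81 Å (bond order 0.55). At the saddle point the two forming bonds have come 39% of their way on the mean; its class, 53 steps computed alike, has a median of 41%, with eight of ten from 26% to 49%: this step lies inside that span. These steps split at their median reaction energy, -28.4 kcal/mol: the more downhill half has its saddle points at a median of 30%, the other half at 47%: in this class the bonds have come less far at the saddle points of the more downhill steps; this step is of the more downhill half. Three classes computed alike, in the order of their median reaction energies, each with that median and with the median of how far the bonds have come at its saddle points: a 1,3-dipolar cycloaddition of a nitrile imine to an alkyne, 149 steps: -107.9 kcal/mol, 15%; this step's class, 53 steps: -28.4 kcal/mol, 41%; a loss of carbon monoxide from a furan-2,3-dione to an alpha-oxoketene, 158 steps: +18.8 kcal/mol, 69%. Of every 100 steps of this step's class 0 have the bond in C5-C6's place further along at the saddle point, 100 the one in C2-C3's place, and in 0 the two are level or no call can be made; in this step C2-C3 is the further along. In this step's class the bonds have come within 15 points of the class's median in eight of ten or more of the steps: so much to allow for on a next step of the class; less far the more downhill that next step is.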